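A: Start with the bonds. In `C[C:7]12C(N)[CH:3]1[CH:6]=[N:9]2` the bond C7-C3 breaks. Nothing new forms between atoms that were apart. The rest is a change of bond type: C6-C3 rises to a double bond, C6-N9 drops to a single bond, and C7-N9 rises to a double bond. That leaves `C[C:7]1=[N:9][CH:6]=[CH:3]C1N`.

B: So C7 and C3 sit in two fused small rings at the start, and the bond that they share is the one that goes. What is left is one ring of five atoms. And at the saddle point?

A: There the reacting atoms C7 and C3 form a ring of three atoms with the amine-bearing carbon, which is a spectator.

B: Then I have two questions. How high is the climb to that point? And how does the number move when the level changes?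

A: A word on conventions before any energy: what follows is electronic energy at B3LYP-D3(BJ)/def2-SVP in the gas phase wherever nothing else is named, with each barrier counted from the minimum at the reactant end of the path. For this opening the calculation gives a 24.2 kcal/mol barrier in electronic energy above the minimum at the reactant end of the path at B3LYP-D3(BJ)/def2-SVP in the gas phase.

B: And the other end of the path?

A: The calculation puts there a reaction energy in electronic energy between the minima at the two ends of the path at B3LYP-D3(BJ)/def2-SVP in the gas phase that comes to -44.4 kcal/mol.

B: Which level comes next?

A: For the next one the calculation gives a 24.2 kcal/mol barrier in electronic energy above the minimum at the reactant end of the path at B3LYP/def2-SVP//B3LYP-D3(BJ)/def2-SVP in the gas phase. Between these two, at B3LYP-D3(BJ)/def2-SVP, in electronic energy, the D3(BJ) dispersion term moves the barrier, counted from the minimum at the reactant end of the path, by 0.1 kcal/mol, which counts as about the same.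

B: The reaction energy as well, please.

A: For that the calculation gives a reaction energy in electronic energy between the minima at the two ends of the path at B3LYP/def2-SVP//B3LYP-D3(BJ)/def2-SVP in the gas phase that comes to -43.9 kcal/mol.

B: One level remains. What does the calculation give there for the climb?

A: It gives a 23.9 kcal/mol barrier in electronic energy above the minimum at the reactant end of the path at ωB97M-V/def2-TZVP//B3LYP-D3(BJ)/def2-SVP in the gas phase. The product end comes with a reaction energy in electronic energy between the minima at the two ends of the path at ωB97M-V/def2-TZVP//B3LYP-D3(BJ)/def2-SVP in the gas phase that comes to -42.4 kcal/mol.

B: And the barrier against the geometry's own level?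

A: On that comparison, set against B3LYP-D3(BJ)/def2-SVP, ωB97M-V/def2-TZVP//B3LYP-D3(BJ)/def2-SVP moves the barrier, counted from the minimum at the reactant end of the path, by 0.3 kcal/mol, which counts as about the same, both in electronic energy in the gas phase.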